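What ring of atoms carries the change in `[H]/N=[C:7](\C)[NH:1]N[CH:2]=[C:4](C)C>>[H]/N=[C:7](\C)[C:4](C)(C)[CH:2]1N[NH:1]1`? At the saddle point the reacting atoms N1, C7, C4 and C2 make up a ring of four atoms. Sorted by what happens to the bonds, this step stands with steps that start from one molecule, from two public data sets, recomputed at one level, in which likewise a carbon-carbon bond forms, a carbon-nitrogen bond forms, a carbon-nitrogen bond breaks and a carbon-carbon double bond becomes a single bond. Of a structure only the changing bonds, and which of them have an atom in common, decide on membership; 10 non-hydrogen atoms is the largest member's size.

What is the reactant? It is an open chain. C7 bears a methyl group, a doubly bonded nitrogen with its hydrogen, and N1. N1 bears one hydrogen and links C7 to the unlabelled nitrogen, which bears one hydrogen of its own and is joined to C2. C2 bears one hydrogen and is double-bonded to C4, and C4 bears two methyl groups.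

Which bonds change between these atoms? C7-C4 forms and N1-C2 forms. N1-C7 breaks. C4-C2 drops to a single bond.

What is new in the product? It holds a three-membered ring of N1, C2 and the unlabelled nitrogen. C2 in that ring bears one hydrogen and C4. C4 now bears four carbons: its two methyl groups, C2 and C7. At C7, C4 stands where N1 stood.

In this class one molecule passes through the saddle point; level, geometries and harmonic frequencies: B3LYP-D3(BJ)/def2-SVP, gas phase; both barriers count from the minimum at the reactant end of the path. Zero-point energy is what a molecule's vibrations keep at absolute zero; a barrier takes in its change from starting point to saddle point. This step's barrier: 80.5 kcal/mol in electronic energy, 78.7 kcal/mol with zero-point energy; the correction is -1.8 kcal/mol. Among 180 steps of this class the correction runs from -3.8 kcal/mol to -1.2 kcal/mol in four cases of five, with -2.0 kcal/mol as its median; the step told here lies inside that range. The rule to carry over: electronic barrier less 2.0 kcal/mol gives the barrier with zero-point energy, within 1.8 kcal/mol for at least four in five counted steps. Applied here the rule yields 78.5 kcal/mol, the calculation 78.7 kcal/mol; that leaves 0.2 kcal/mol, which is inside the margin.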